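Question: for the step `CC[N:7]1CCCC1.C[CH2:1][Br:3]>>CC[N+:7]1([CH2:1]C)CCCC1.[Br-:3]`, how high is the barrier, how long are the two changing bonds at the transition state, and where on the path does that state lie?

The forecaster pictured the lone pair of N7 reaching C1 from the side opposite Br3. As drawn, from left to right, this step is a Menshutkin reaction (an amine with an alkyl halide). Partner A is `CC[N:7]1CCCC1`, which bears N7, and partner B is `C[CH2:1][Br:3]`, which bears C1 and Br3.

The drawing gives the following starting points. N7 sits in a five-membered ring and also carries an ethyl group. C1 is a methylene carbon joined to a methyl group and to Br3. The bond N7-C1 forms and the bond C1-Br3 breaks. Two neutral molecules on the left become a positively charged nitrogen and a bromide ion on the right.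

The forecaster reasoned that the ring would keep two of its carbons pulled back from N7. The forecaster judged that the methyl group on C1 would hinder the approach slightly and that C1 would still be an easy site for substitution. The forecaster assumed that bromide would be a good leaving group. The forecaster inferred a single figure for the barrier from these three points.

The forecaster expected N7-C1 to be stretched and C1-Br3 to be elongated at the transition state, and it guessed a length for each. The forecaster reasoned that the step would create ions from neutral partners, so the transition state should be shifted toward the product. The carbon-bromine bond would then be well broken, and the new bond would be fairly advanced. The forecaster concluded that the transition state would be late.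

Now the calculation. What follows is electronic energy with zero-point energy at ωB97M-V/def2-TZVP on geometries from B3LYP-D3(BJ)/ma-def2-SVP (with p functions on hydrogen) in a conductor-like polarizable continuum model of acetonitrile wherever nothing else is named, with each barrier counted from the complex of the two partners; the geometries were optimised in that medium too. The path runs in one stage, and the saddle point shows a single imaginary frequency of 394i cm-1.

The first energy question is how the cost of reaching the saddle point divides between the partners. The electronic distortion energy of partner A at B3LYP-D3(BJ)/ma-def2-SVP (with p functions on hydrogen) in a conductor-like polarizable continuum model of acetonitrile, 0.5 kcal/mol, is smaller than that of partner B, 16.2 kcal/mol. The 0.5 kcal/mol of electronic energy to distort partner A, the 16.2 kcal/mol of electronic energy to distort partner B and the electronic interaction energy of -11.5 kcal/mol between them add up to the barrier of 5.2 kcal/mol in electronic energy above the separated molecules at B3LYP-D3(BJ)/ma-def2-SVP (with p functions on hydrogen) in a conductor-like polarizable continuum model of acetonitrile.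

The step itself has a barrier in electronic energy with zero-point energy above the complex of the two partners at ωB97M-V/def2-TZVP//B3LYP-D3(BJ)/ma-def2-SVP (with p functions on hydrogen) in a conductor-like polarizable continuum model of acetonitrile that comes to 14.8 kcal/mol. The blind forecast of 22.0 kcal/mol for the barrier in electronic energy with zero-point energy above the complex of the two partners at ωB97M-V/def2-TZVP//B3LYP-D3(BJ)/ma-def2-SVP (with p functions on hydrogen) in a conductor-like polarizable continuum model of acetonitrile came out 7.2 kcal/mol too high. For the step as a whole, the calculation finds a reaction energy in electronic energy with zero-point energy between the minima at the two ends of the path at ωB97M-V/def2-TZVP//B3LYP-D3(BJ)/ma-def2-SVP (with p functions on hydrogen) in a conductor-like polarizable continuum model of acetonitrile that comes to -24.6 kcal/mol.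

Next come the geometries, beginning at the nitrogen. The optimised structure has N7-C1 measuring 2.36 Å at the transition state. The forecast of 2.10 Å for N7-C1 came out 0.26 Å too short. For comparison, the path ends with N7-C1 measuring 1.52 Å at the product end of the path.

On the bromine side, the computed path has C1-Br3 measuring 2.00 Å at the reactant end of the path and C1-Br3 measuring 2.44 Å at the transition state. The forecast of 2.48 Å for C1-Br3 came out 0.04 Å too long, which counts as a hit.

The motion across the saddle point involves both bonds. N7-C1 makes up 55% of the stretching of the two forming and breaking bonds in the imaginary mode, and C1-Br3 makes up 45% of the stretching of the two forming and breaking bonds in the imaginary mode.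

The remaining question is the place of the saddle point on the path, and bond orders answer it. By bond order is meant the Wiberg bond order in the IAO basis, by charge the IAO charge, at B3LYP-D3(BJ)/ma-def2-SVP (with p functions on hydrogen). The saddle point carries a bond order of 0.26 for N7-C1 at the transition state and a bond order of 0.51 for C1-Br3. N7-C1 has covered 28% of the way to its product bond order. C1-Br3 has covered 46% of the way to its product bond order. On average the two forming and breaking bonds stand at 37% of their change in bond order. The blind forecast that the transition state would be late does not hold: the saddle point is early.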